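Start with the drawing alone: `O=[C:2]([CH:3]=[N+:4]=[N-:5])[CH2:1]Cc1ccccc1Cl>>[N:5]#[N:4].O=[C:2]=[CH:3][CH2:1]Cc1ccccc1Cl`. C2 carries the carbonyl oxygen and stands between two carbons. On one side sits C3, a carbon with one hydrogen that carries the diazo group, N4 and N5. On the other side sits C1, a methylene group, which leads through a second methylene group to a benzene ring with a chlorine ortho to the chain.

What has to happen to reach the right-hand side? C3-N4 breaks, and N4 and N5 leave as dinitrogen. C1-C2 breaks and C1-C3 forms, so the chain moves from C2 to C3. C2-C3 rises to a double bond, and C2 ends up with two double bonds, one to oxygen and one to C3. N4-N5 is drawn double on the left and triple on the right.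

The step drawn here, read from left to right, is a Wolff rearrangement.

Nothing in the drawing tells what energy this takes, so a calculation has to be asked, and a sceptic asks which one. The saddle point and the minima on both sides were optimised at B3LYP-D3(BJ)/def2-SVP; every other level here is a single point on those geometries. Two things stay open. How high is the barrier at each level? And how far does each number stand from the one at the geometry's own level?

Barriers are counted from the reactant at its lowest located minimum; unless something else is named they are given in electronic energy, in the gas phase, at B3LYP-D3(BJ)/def2-SVP. What is the starting figure? The calculation has a 45.2 kcal/mol barrier in electronic energy above the reactant at its lowest located minimum at B3LYP-D3(BJ)/def2-SVP in the gas phase. On those same geometries, with the basis set of the geometry's level kept, the next level yields a 46.1 kcal/mol barrier in electronic energy above the reactant at its lowest located minimum at ωB97X-D/def2-SVP//B3LYP-D3(BJ)/def2-SVP in the gas phase. Two other levels replace the basis set too. One of them yields a 42.0 kcal/mol barrier in electronic energy above the reactant at its lowest located minimum at M06-2X/6-31G(d)//B3LYP-D3(BJ)/def2-SVP in the gas phase. The other brings a 34.8 kcal/mol barrier in electronic energy above the reactant at its lowest located minimum at ωB97M-V/def2-TZVP//B3LYP-D3(BJ)/def2-SVP in the gas phase.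

And the end of the step, the separate products against the reactant? Each level has its own figure here too, taken in the same sequence. The geometry's level has a reaction energy in electronic energy between the separate, relaxed molecules of the two sides at B3LYP-D3(BJ)/def2-SVP in the gas phase that comes to -20.6 kcal/mol. Next stands a reaction energy in electronic energy between the separate, relaxed molecules of the two sides at ωB97X-D/def2-SVP//B3LYP-D3(BJ)/def2-SVP in the gas phase that comes to -23.0 kcal/mol. Then comes a reaction energy in electronic energy between the separate, relaxed molecules of the two sides at M06-2X/6-31G(d)//B3LYP-D3(BJ)/def2-SVP in the gas phase that comes to -26.4 kcal/mol. The sequence closes with a reaction energy in electronic energy between the separate, relaxed molecules of the two sides at ωB97M-V/def2-TZVP//B3LYP-D3(BJ)/def2-SVP in the gas phase that comes to -31.6 kcal/mol.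

Now the gap between each barrier and the starting figure, taken level by level. For the level that keeps the basis set, going from B3LYP-D3(BJ)/def2-SVP to ωB97X-D/def2-SVP//B3LYP-D3(BJ)/def2-SVP, in electronic energy in the gas phase, moves the barrier, counted from the reactant at its lowest located minimum, by 0.9 kcal/mol, which counts as about the same. For the next one, going from B3LYP-D3(BJ)/def2-SVP to M06-2X/6-31G(d)//B3LYP-D3(BJ)/def2-SVP, in electronic energy in the gas phase, lowers the barrier, counted from the reactant at its lowest located minimum, by 3.2 kcal/mol. And for the remaining one, going from B3LYP-D3(BJ)/def2-SVP to ωB97M-V/def2-TZVP//B3LYP-D3(BJ)/def2-SVP, in electronic energy in the gas phase, lowers the barrier, counted from the reactant at its lowest located minimum, by 10.4 kcal/mol.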